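How high is the barrier of this step, and is it really one single number?

Start with the groups around the reacting atoms in the step as drawn: `O=c1o[cH:9][c:4](C(F)(F)F)[cH:7][cH:8]1.COB(OC)[C:3]#[CH:1]>>COB(OC)[C:3]1=[CH:1][C@@H:9]2OC(=O)[C@H:8]1[CH:7]=[C:4]2C(F)(F)F`. On the ring, C9 carries a hydrogen and stands next to the ring oxygen. C8 also carries a hydrogen and stands next to the carbonyl carbon. Between them lie C4, which bears the trifluoromethyl group, and C7, with its hydrogen. On the other partner, C3 bears boron with its two methoxy groups, and C1 bears a hydrogen.

As drawn, from left to right, this step is a Diels-Alder reaction of a 2-pyrone with an alkyne.

C8-C3 and C9-C1 are the two bonds that form, and C7-C4 rises to a double bond, while C1-C3 drops from a triple to a double bond and C4-C9 and C7-C8 become single bonds.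

Before any numbers, consider what a forecaster made of these structures. The forecaster reasoned that the empty orbital on boron pulled electron density out of the triple bond. It thought this made the alkyne a reasonably activated partner. The trifluoromethyl group on C4 should draw electrons from the diene and work against the reaction. One would also expect the ring to give up part of its delocalization on the way up, and that should push the barrier above those of simple open-chain dienes. For the end of the step, the forecaster expected a clearly downhill reaction since two pi bonds become two sigma bonds. It reasoned that the lost ring delocalization would stay unrecovered in the rigid bridged adduct, and that the step would release less energy than an ordinary diene and alkyne.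

Now for your question, since one saddle point can carry several correct numbers. The level is ωB97M-V/def2-TZVP//B3LYP-D3(BJ)/def2-SVP in the gas phase and the energies are given in electronic energy, unless something else is named; a barrier is counted from the separated molecules. For the climb itself, the calculation gives a barrier of 19.1 kcal/mol in electronic energy above the separated molecules at ωB97M-V/def2-TZVP//B3LYP-D3(BJ)/def2-SVP in the gas phase.

The blind forecast of 27.0 kcal/mol for the barrier in electronic energy above the separated molecules at ωB97M-V/def2-TZVP//B3LYP-D3(BJ)/def2-SVP in the gas phase lies 7.9 kcal/mol over the calculated value.

Keep those geometries and change only the method. With the saddle point and the minima on both sides kept as optimised at B3LYP-D3(BJ)/def2-SVP, the barrier in electronic energy above the separated molecules in the gas phase comes to 13.2 kcal/mol at B3LYP-D3(BJ)/def2-SVP, 17.9 kcal/mol at M06-2X/6-311+G(d,p), 10.8 kcal/mol at PBE0-D3(BJ)/def2-SVP, 14.4 kcal/mol at PBE0-D3(BJ)/def2-TZVP and 19.1 kcal/mol at ωB97M-V/def2-TZVP.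

Now compare each method with the one that made the geometries. Set against B3LYP-D3(BJ)/def2-SVP, M06-2X/6-311+G(d,p)//B3LYP-D3(BJ)/def2-SVP raises the barrier, counted from the separated molecules, by 4.7 kcal/mol, both in electronic energy in the gas phase. Set against B3LYP-D3(BJ)/def2-SVP, PBE0-D3(BJ)/def2-SVP//B3LYP-D3(BJ)/def2-SVP lowers the barrier, counted from the separated molecules, by 2.4 kcal/mol, both in electronic energy in the gas phase, and set against B3LYP-D3(BJ)/def2-SVP, PBE0-D3(BJ)/def2-TZVP//B3LYP-D3(BJ)/def2-SVP raises the barrier, counted from the separated molecules, by 1.2 kcal/mol, both in electronic energy in the gas phase.

The medium comes last. Going from the gas phase to a conductor-like polarizable continuum model of toluene at B3LYP-D3(BJ)/def2-SVP, in electronic energy, raises the barrier, counted from the separated molecules, by 1.1 kcal/mol, and going from the gas phase to the SMD (solvation model based on density) continuum model of toluene at B3LYP-D3(BJ)/def2-SVP, in electronic energy, moves the barrier, counted from the separated molecules, by 0.1 kcal/mol, which counts as about the same. Next, going from the gas phase to a conductor-like polarizable continuum model of acetonitrile at B3LYP-D3(BJ)/def2-SVP, in electronic energy, raises the barrier, counted from the separated molecules, by 1.9 kcal/mol, and going from the gas phase to the SMD (solvation model based on density) continuum model of acetonitrile at B3LYP-D3(BJ)/def2-SVP, in electronic energy, moves the barrier, counted from the separated molecules, by 0.7 kcal/mol, which counts as about the same.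

That leaves the place where the step leads. The path ends with a -28.9 kcal/mol reaction energy in electronic energy between the minima at the two ends of the path at ωB97M-V/def2-TZVP//B3LYP-D3(BJ)/def2-SVP in the gas phase. The calculation also has a -25.1 kcal/mol reaction energy in electronic energy between the minima at the two ends of the path at B3LYP-D3(BJ)/def2-SVP in the gas phase. The two sides show a -36.0 kcal/mol reaction energy in electronic energy between the separate, relaxed molecules of the two sides at ωB97M-V/def2-TZVP//B3LYP-D3(BJ)/def2-SVP in the gas phase.

The blind forecast of -21.0 kcal/mol for the reaction energy in electronic energy between the separate, relaxed molecules of the two sides at ωB97M-V/def2-TZVP//B3LYP-D3(BJ)/def2-SVP in the gas phase lies 15.0 kcal/mol over the calculated value.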